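Two bonds form in `c1ccc([C:2]#[N+:6][S-:3])cc1.CC(C)O[CH:9]=[CH2:1]>>CC(C)O[C@@H:9]1[C:2](c2ccccc2)=[N:6][S:3][CH2:1]1`: C2-C9 and S3-C1. C9-C1 drops to a single bond. C2-N6 is drawn triple on the left and double on the right. In the left-hand molecule, N6 stands between C2 and S3 and carries a formal positive charge, while S3 carries a formal negative charge; both atoms are drawn neutral in the product. C2 keeps its phenyl group, C9 keeps its isopropoxy group, and C1 ends as a ring methylene. The product contains a five-membered ring holding one sulfur atom, one nitrogen atom and three carbon atoms. As drawn, from left to right, this step is a 1,3-dipolar cycloaddition of a nitrile sulfide to an alkene.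

Two questions are open. How high is the saddle point between these two ends? And what happens to that height as one kind of energy replaces another? Throughout, unless the sentence names something else, read every energy as electronic energy at ωB97M-V/def2-TZVP on geometries from B3LYP-D3(BJ)/def2-SVP in the gas phase and every barrier as measured from the separated molecules. The calculation places this saddle point at a 12.3 kcal/mol barrier in electronic energy above the separated molecules at ωB97M-V/def2-TZVP//B3LYP-D3(BJ)/def2-SVP in the gas phase.

Zero-point energy is the next term to enter, and with it the saddle point stands at a 13.2 kcal/mol barrier in electronic energy with zero-point energy above the separated molecules at ωB97M-V/def2-TZVP//B3LYP-D3(BJ)/def2-SVP in the gas phase. Put as a shift, the barrier, counted from the separated molecules, moves by 0.9 kcal/mol when electronic energy with zero-point energy takes the place of electronic energy at B3LYP-D3(BJ)/def2-SVP in the gas phase: the two values count as about the same. Enthalpy comes next, with a 12.7 kcal/mol barrier in enthalpy above the separated molecules at ωB97M-V/def2-TZVP//B3LYP-D3(BJ)/def2-SVP in the gas phase. For this kind of energy, the barrier, counted from the separated molecules, moves by 0.4 kcal/mol when enthalpy takes the place of electronic energy at B3LYP-D3(BJ)/def2-SVP in the gas phase: the two values count as about the same.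

The step to free energy brings a 26.2 kcal/mol barrier in free energy (harmonic, 1 atm) above the separated molecules at ωB97M-V/def2-TZVP//B3LYP-D3(BJ)/def2-SVP in the gas phase. Read as a shift, the barrier, counted from the separated molecules, rises by 13.9 kcal/mol when free energy (harmonic, 1 atm) takes the place of electronic energy at B3LYP-D3(BJ)/def2-SVP in the gas phase.

The treatment of low modes after Grimme gives each vibration an entropy between that of a harmonic oscillator and that of a free rotor, nearer the rotor the softer the vibration, and it keeps zero-point energy and enthalpy harmonic. This treatment yields a 26.9 kcal/mol barrier in free energy (low modes after Grimme, 1 atm) above the separated molecules at ωB97M-V/def2-TZVP//B3LYP-D3(BJ)/def2-SVP in the gas phase. As a shift, the barrier, counted from the separated molecules, rises by 14.6 kcal/mol when free energy (low modes after Grimme, 1 atm) takes the place of electronic energy at B3LYP-D3(BJ)/def2-SVP in the gas phase.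

The standard state is the remaining choice. The harmonic treatment then gives a 24.3 kcal/mol barrier in free energy (harmonic, 1 M) above the separated molecules at ωB97M-V/def2-TZVP//B3LYP-D3(BJ)/def2-SVP in the gas phase, and the barrier, counted from the separated molecules, rises by 12.0 kcal/mol when free energy (harmonic, 1 M) takes the place of electronic energy at B3LYP-D3(BJ)/def2-SVP in the gas phase. The treatment after Grimme gives a 25.0 kcal/mol barrier in free energy (low modes after Grimme, 1 M) above the separated molecules at ωB97M-V/def2-TZVP//B3LYP-D3(BJ)/def2-SVP in the gas phase, and the barrier, counted from the separated molecules, rises by 12.7 kcal/mol when free energy (low modes after Grimme, 1 M) takes the place of electronic energy at B3LYP-D3(BJ)/def2-SVP in the gas phase.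

Beyond the saddle point lies the ring. The path ends with a -41.4 kcal/mol reaction energy in electronic energy between the minima at the two ends of the path at ωB97M-V/def2-TZVP//B3LYP-D3(BJ)/def2-SVP in the gas phase. The same path shows a -31.3 kcal/mol reaction energy in electronic energy between the minima at the two ends of the path at B3LYP-D3(BJ)/def2-SVP in the gas phase.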